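Student: when somebody quotes "the barrier" for this step, which number do they mean, and how many are there?

Tutor: Let us go slowly and start with the structures, `[CH3:1][OH:8].COC(OC)/[CH:7]=[N:4]/C>>[CH2:1]=[O:8].COC(OC)[CH2:7][NH:4]C`. On the left, C1 carries three hydrogens, one of which is H1, and it is joined to O8, which holds H8. In the partner molecule, C7 is double-bonded to N4. C7 also carries one hydrogen and a carbon bearing two methoxy groups, while N4 carries a methyl group.

Now compare the two sides of the arrow. H1-C1 breaks and H1-C7 forms. O8-H8 breaks and H8-N4 forms. C1-O8 rises to a double bond, and C7-N4 drops to a single bond.

The step drawn here, read from left to right, is an uncatalysed transfer of two hydrogens from an alcohol to an imine.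

This step has one saddle point, and your question comes down to three smaller ones. How high does that saddle point stand? What happens to the figure when the kind of energy changes? What happens when the level of theory changes?

We need a convention before any figure: energies are given in electronic energy at ωB97M-V/def2-TZVP//B3LYP-D3(BJ)/def2-SVP in the gas phase, unless something else is named, and a barrier is counted from the separated molecules. On that convention, the step has a barrier of 30.5 kcal/mol in electronic energy above the separated molecules at ωB97M-V/def2-TZVP//B3LYP-D3(BJ)/def2-SVP in the gas phase.

Take the kinds of energy one at a time, beginning from that bare electronic energy. Zero-point energy is the vibrational energy that every molecule retains in its lowest vibrational state. Once it is included, the calculation places the step at a barrier of 29.0 kcal/mol in electronic energy with zero-point energy above the separated molecules at ωB97M-V/def2-TZVP//B3LYP-D3(BJ)/def2-SVP in the gas phase. Going from electronic energy to electronic energy with zero-point energy at B3LYP-D3(BJ)/def2-SVP in the gas phase lowers the barrier, counted from the separated molecules, by 1.5 kcal/mol.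

Enthalpy is the next kind, and here the step has a barrier of 28.0 kcal/mol in enthalpy above the separated molecules at ωB97M-V/def2-TZVP//B3LYP-D3(BJ)/def2-SVP in the gas phase. Going from electronic energy to enthalpy at B3LYP-D3(BJ)/def2-SVP in the gas phase lowers the barrier, counted from the separated molecules, by 2.5 kcal/mol.

Then comes free energy, where the step has a barrier of 40.8 kcal/mol in free energy (harmonic, 1 atm) above the separated molecules at ωB97M-V/def2-TZVP//B3LYP-D3(BJ)/def2-SVP in the gas phase. Going from electronic energy to free energy (harmonic, 1 atm) at B3LYP-D3(BJ)/def2-SVP in the gas phase raises the barrier, counted from the separated molecules, by 10.3 kcal/mol.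

What about the low modes? Their treatment after Grimme brings a barrier of 41.2 kcal/mol in free energy (low modes after Grimme, 1 atm) above the separated molecules at ωB97M-V/def2-TZVP//B3LYP-D3(BJ)/def2-SVP in the gas phase. Going from electronic energy to free energy (low modes after Grimme, 1 atm) at B3LYP-D3(BJ)/def2-SVP in the gas phase raises the barrier, counted from the separated molecules, by 10.7 kcal/mol.

The standard state is the last choice on our way through the kinds of energy. For the harmonic treatment the step has a barrier of 38.9 kcal/mol in free energy (harmonic, 1 M) above the separated molecules at ωB97M-V/def2-TZVP//B3LYP-D3(BJ)/def2-SVP in the gas phase. Going from electronic energy to free energy (harmonic, 1 M) at B3LYP-D3(BJ)/def2-SVP in the gas phase raises the barrier, counted from the separated molecules, by 8.4 kcal/mol. For the treatment after Grimme it has a barrier of 39.3 kcal/mol in free energy (low modes after Grimme, 1 M) above the separated molecules at ωB97M-V/def2-TZVP//B3LYP-D3(BJ)/def2-SVP in the gas phase. Going from electronic energy to free energy (low modes after Grimme, 1 M) at B3LYP-D3(BJ)/def2-SVP in the gas phase raises the barrier, counted from the separated molecules, by 8.8 kcal/mol.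

Now keep the structures as they are and change only the method that assigns them an energy. The barrier in electronic energy above the separated molecules in the gas phase, always with the saddle point and the minima on both sides as optimised at B3LYP-D3(BJ)/def2-SVP, comes to 19.7 kcal/mol at B3LYP-D3(BJ)/def2-SVP, 28.2 kcal/mol at B3LYP/6-31G(d), 29.9 kcal/mol at M06-2X/6-311+G(d,p), 28.7 kcal/mol at ωB97X-D/def2-TZVP and 30.5 kcal/mol at ωB97M-V/def2-TZVP.

Each of these can also be set against the level that produced the geometries. Start with the smallest basis set of the group: in electronic energy in the gas phase, the change from B3LYP-D3(BJ)/def2-SVP to B3LYP/6-31G(d)//B3LYP-D3(BJ)/def2-SVP raises the barrier, counted from the separated molecules, by 8.5 kcal/mol (this shift includes the effect of dropping the dispersion correction). Moving on through the levels, in electronic energy in the gas phase, the change from B3LYP-D3(BJ)/def2-SVP to M06-2X/6-311+G(d,p)//B3LYP-D3(BJ)/def2-SVP raises the barrier, counted from the separated molecules, by 10.2 kcal/mol. Finally, in electronic energy in the gas phase, the change from B3LYP-D3(BJ)/def2-SVP to ωB97X-D/def2-TZVP//B3LYP-D3(BJ)/def2-SVP raises the barrier, counted from the separated molecules, by 9.0 kcal/mol.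

One question remains: where does the step lead?

The step has a reaction energy in electronic energy between the minima at the two ends of the path at ωB97M-V/def2-TZVP//B3LYP-D3(BJ)/def2-SVP in the gas phase that comes to 1.9 kcal/mol.

The path shows a reaction energy in electronic energy between the minima at the two ends of the path at B3LYP-D3(BJ)/def2-SVP in the gas phase that comes to 2.0 kcal/mol.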